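`O=C(C(N/C(Nc1ccc(cc1)C)=N\[H])(C)C)[N:5]1[CH2:2][CH2:4][N:6](C(C)=O)[CH2:3][CH2:1]1`

Start with what hangs on the ring. N6 carries an acetyl group, its carbonyl carbon bonded straight to that nitrogen. N5 carries a whole chain: an amide carbonyl, then a carbon bearing a pair of methyl groups, then a guanidine whose far nitrogen holds a para-tolyl ring. Here is the entire molecule: `O=C(C(N/C(Nc1ccc(cc1)C)=N\[H])(C)C)[N:5]1[CH2:2][CH2:4][N:6](C(C)=O)[CH2:3][CH2:1]1`. What happens here is a piperazine ring leaving its chair. The moving part is C3-C1-N5-C2-C4-N6, and the bond from N6 to C3 closes the ring, with the nitrogens sitting opposite each other. C1, C2, C3 and C4 are plain methylene groups. A neural network potential named OrbMol v2 produced the energies and coordinates. The drawing gives you the connections and leaves the motion open. Where does the ring go, what do its nitrogens do, and what does the step cost? Take the shape first. Which shapes does the path join? From the chair the ring goes over to a twist-boat. What happens at the nitrogen holding the chain? The sum of the three bond angles at N5 is about 360° in the chair, 356° at the saddle and about 355° in the twist-boat. And at the nitrogen holding the acetyl group? The sum of the three bond angles at N6 reads 360° at the transition state, against about 355° in the chair and about 360° in the twist-boat. The potential stands in for ωB97M-V in def2-TZVPD. Now you can turn to the energies of this step. The scale is gas-phase electronic energy, from the first minimum. Leaving the chair costs you a 4.6 kcal/mol barrier. The path was traced from a single starting conformer. The step ends 3.2 kcal/mol above its start. Once in the twist-boat, the ring sits behind a barrier of 1.4 kcal/mol for the way back. The step ends before the inverted chair, which was left out.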